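`Br[C:9]([CH:3]=[CH2:7])=[CH2:2].CC/[CH:5]=[N:4]/C`

Question: how does replacing the bromine on C9 of the diene by a methyl group change the barrier and the transition state of this cycloaddition with an imine?

The bromo member is drawn as `Br[C:9]([CH:3]=[CH2:7])=[CH2:2].CC/[CH:5]=[N:4]/C>>CC[C@H:5]1[CH2:7][CH:3]=[C:9](Br)[CH2:2][N:4]1C`, and the methyl member as `C[C:9]([CH:3]=[CH2:7])=[CH2:2].CC/[CH:5]=[N:4]/C>>CC[C@@H:5]1[CH2:7][CH:3]=[C:9](C)[CH2:2][N:4]1C`. In both, C7 and C2 are the ends of the diene, C5 of the imine carries an ethyl group, and N4 carries a methyl group. C7-C5 and C2-N4 form, and a ring of six atoms closes. The varied group sits on C9, which is bonded to C2 and C3 and belongs to neither new bond. C9 thus stands next to C2, an atom that gains a bond.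

The forecaster reasoned that the diene would act as the nucleophilic partner and that C5 would be the electrophilic site. The forecaster reasoned that the barrier would drop as the diene became richer in electrons. It reasoned that the methyl group on C9 would donate into the diene and would lower the barrier. The forecaster judged that the bromine on C9 would leave the diene poorer in electrons and would raise the barrier slightly. The forecaster concluded that the methyl member would have the lower barrier, and it guessed a figure for the gap between the two.

Unless something else is named, an energy here is an electronic energy at ωB97M-V/def2-TZVP on geometries from B3LYP-D3(BJ)/def2-SVP in the gas phase and a barrier is counted from the separated molecules. On the order of the two barriers, the blind forecast that the methyl member would have the lower barrier does not hold: the barrier in electronic energy above the separated molecules at ωB97M-V/def2-TZVP//B3LYP-D3(BJ)/def2-SVP in the gas phase for the bromo member, 23.5 kcal/mol, is lower than that for the methyl member, 26.4 kcal/mol. The blind forecast of 1.5 kcal/mol for the gap by which the methyl member would lie below the other, both barriers taken in electronic energy above the separated molecules at ωB97M-V/def2-TZVP//B3LYP-D3(BJ)/def2-SVP in the gas phase, came out 4.4 kcal/mol too large. In the calculation, the barrier in electronic energy above the separated molecules at ωB97M-V/def2-TZVP//B3LYP-D3(BJ)/def2-SVP in the gas phase of the methyl member lies 2.9 kcal/mol above that of the bromo member. Beside this stands a second pair of barriers: the barrier in electronic energy above the separated molecules at B3LYP-D3(BJ)/def2-SVP in the gas phase for the methyl member, 20.5 kcal/mol, is higher than that for the bromo member, 17.6 kcal/mol.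

Now the transition states. The varied group stands one atom away from C2. The next bond to ask about is C2-N4. By bond order is meant the Wiberg bond order in the IAO basis, at B3LYP-D3(BJ)/def2-SVP. Here C2-N4 at the transition state of the bromo member, 1.89 Å, is shorter than that bond at the transition state of the methyl member, 1.99 Å, and the share of its change in bond order that C2-N4 has made at the transition state of the bromo member, 50%, and that at the transition state of the methyl member, 46%, are about the same.

At the other end of the diene stands C7-C5. For this bond, C7-C5 at the transition state of the methyl member, 2.31 Å, is shorter than that bond at the transition state of the bromo member, 2.56 Å, and the share of its change in bond order that C7-C5 has made at the transition state of the bromo member, 23%, is smaller than that at the transition state of the methyl member, 34%. Within the bromo member, at the transition state of the bromo member, C2-N4 is further along than C7-C5. For the position on the path, the transition state is early in both members.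

For the products, the reaction energy in electronic energy between the separate, relaxed molecules of the two sides at ωB97M-V/def2-TZVP//B3LYP-D3(BJ)/def2-SVP in the gas phase for the bromo member, -34.1 kcal/mol, is lower than that for the methyl member, -32.4 kcal/mol.

Does the C7-C5 distance at the transition state go along with the barrier in this pair?

In this pair the lower barrier in electronic energy above the separated molecules at ωB97M-V/def2-TZVP//B3LYP-D3(BJ)/def2-SVP in the gas phase goes with the longer C7-C5 distance at the transition state.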